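The problem as set: the enediol `O/C=C/O` and the amide `CC(N)=O` combine to give the four-membered cyclic ether `C[C@@]1(N)O[C@H](O)[C@H]1O`, written with labels as `O/[CH:5]=[CH:6]/O.C[C:4](N)=[O:7]>>C[C@@:4]1(N)[O:7][C@H:6](O)[C@H:5]1O`. How high is the barrier, and how long are the two new bonds, C4-C5 and O7-C6, at the transition state? On the convention of the answer: barriers are counted from the separate reactants, each as the data set optimised it on its own; unless something else is named they are given in electronic energy, in the gas phase, at B3LYP-D3/TZVP. The energies are the RGD1 data set's own, at B3LYP-D3/TZVP; the set assigned the saddle point to this reaction with a trained classifier and reports no path followed from it at a DFT level; bond orders and charges are ours, at B3LYP-D3(BJ)/def2-SVP on the data set's geometries.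

The solution begins with the drawn structures. The enediol has a carbon-carbon double bond between C5 and C6, and each of these carbons carries a hydroxyl group and a hydrogen. The amide has a carbon-oxygen double bond between C4 and O7, and C4 also carries a methyl group and an amino group. In the product C4 is bonded to C5 and O7 is bonded to C6, so a ring of four atoms closes: C4, C5, C6 and O7. C4-C5 forms and O7-C6 forms. C6-C5 drops to a single bond, and C4-O7 drops to a single bond. The reacting atoms form the same ring of four at the saddle point. Nothing leaves, and the product side is one molecule.

What kind of saddle point would a chemist picture from this? The forecaster reasoned that a four-centre addition of an alkene to a carbonyl group in the ground state is electronically disfavoured, so that the ring closure should be uneven and should carry charge separation. It reasoned that the two hydroxyl groups should make the alkene nucleophilic, and that C4 should be the electrophilic site even though the amino group would blunt it. The forecaster pictured C5 attacking C4, with negative charge expected on O7 and positive charge expected on C6 beside its hydroxyl group. The forecaster therefore expected a tighter carbon-carbon contact and a clearly longer oxygen-carbon contact at the saddle point.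

For the geometry the calculation gives 2.04 Å for C4-C5 and 1.99 Å for O7-C6 at the transition state. On the carbon-carbon distance, the forecast of 2.05 Å for C4-C5 came out 0.01 Å too long, which counts as a hit. On the oxygen-carbon distance, the forecast of 2.35 Å for O7-C6 came out 0.36 Å too long.

The next question is how much bonding these distances hold. A word on definitions: charges are IAO charges and bond orders are Wiberg bond orders in the IAO basis, at B3LYP-D3(BJ)/def2-SVP on the data set's geometries. On how far each new bond has come: C4-C5 stands at 42% of its change in bond order at the transition state, and O7-C6 stands at 34% of its change in bond order. The calculation also gives a synchronicity of 0.90 at the transition state. The question of charge separation is answered by the atoms of the ring: the calculation finds C4 with a charge of 0.44 e at the transition state and O7 with a charge of -0.61 e on the amide side. On the enediol side it finds C5 with a charge of -0.15 e and C6 with a charge of 0.24 e.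

Now the height of the barrier. The forecaster argued that the disfavoured four-centre shape, the lost conjugation of both the amide and the enol, and the small ring should all cost energy. It reasoned that charge separation would find poor support in the gas phase, and that the hydroxyl groups should offer only some relief. The calculation gives a 53.3 kcal/mol barrier in electronic energy at B3LYP-D3/TZVP in the gas phase (above the separate reactants, each as the data set optimised it on its own). Held against that number, the blind forecast of 42.0 kcal/mol for the barrier in electronic energy at B3LYP-D3/TZVP in the gas phase (above the separate reactants, each as the data set optimised it on its own) came out 11.3 kcal/mol too low.

What does the ring closure return? The calculation gives a reaction energy of 3.5 kcal/mol in electronic energy at B3LYP-D3/TZVP in the gas phase (between the molecules of the two sides, each as the data set optimised it on its own). For the way back, opening the ring again, it gives a 49.8 kcal/mol reverse barrier in electronic energy at B3LYP-D3/TZVP in the gas phase (above the product as the data set optimised it on its own).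

Answer: a barrier of 53.3 kcal/mol in electronic energy at B3LYP-D3/TZVP in the gas phase (above the separate reactants, each as the data set optimised it on its own); C4-C5 at 2.04 Å and O7-C6 at 1.99 Å at the transition state.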